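`C[C:9]#[N+:5][N-:4]c1ccccc1.N#CC[N:2]=[CH2:6]`

Start with what sits on the atoms that must react. In the first molecule, C9 carries a methyl group and N4 carries a phenyl ring, while N5 stands between them with no group of its own. In the second molecule, N2 carries a methylene group with a cyano group on it, and C6 is a bare methylene end. The step as drawn is `C[C:9]#[N+:5][N-:4]c1ccccc1.N#CC[N:2]=[CH2:6]>>C[C:9]1=[N:5][N:4](c2ccccc2)[CH2:6][N:2]1CC#N`. The step drawn here, read from left to right, is a 1,3-dipolar cycloaddition of a nitrile imine to an imine. To keep the two molecules apart from here on: partner A is `C[C:9]#[N+:5][N-:4]c1ccccc1`, which bears N4, N5 and C9, and partner B is `[CH2:6]=[N:2]CC#N`, which bears N2 and C6.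

C9 and N4 are the two ends of a three-atom chain, and N2 and C6 are the two atoms of a double bond. Two bonds have to form, C9-N2 and N4-C6. The product has a five-membered ring. In the same step, N2-C6 drops to a single bond, and C9-N5, a triple bond on the left, drops to a double bond.

That leaves several open questions. How long are the new bonds at the top of the climb? Which of them has come further? Which partner hands over electrons, and which one pays for the bending? How high is the barrier, and where does the step end?

The calculation locates a saddle point with a single imaginary frequency of 298i cm-1, and the reacting atoms form a ring of five atoms there. The optimised structure has C9-N2 at 2.17 Å and N4-C6 at 2.30 Å at the transition state. In the product, these bonds end up as C9-N2 at 1.41 Å at the product end of the path and N4-C6 at 1.45 Å.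

To put a figure on how far each bond has travelled: by bond order is meant the Wiberg bond order in the IAO basis, by charge the IAO charge, at B3LYP-D3(BJ)/def2-SVP. The new bonds show C9-N2 with a bond order of 0.26 at the transition state and N4-C6 with a bond order of 0.24. The bonds already present show C9-N5 with a bond order of 2.12, N2-C6 with a bond order of 1.69 and N5-N4 with a bond order of 1.32. On average the two forming bonds stand at 24% of their change in bond order, and at the transition state, C9-N2 and N4-C6 are about equally far along. This is an early transition state, and the path has a single stage.

Now the electrons. The gap from the HOMO of partner A to the LUMO of partner B at B3LYP-D3(BJ)/def2-SVP, 4.2 eV, is smaller than the gap from the HOMO of partner B to the LUMO of partner A at B3LYP-D3(BJ)/def2-SVP, 6.8 eV. At the saddle point, partner A has given up 0.06 e of charge at the transition state, and partner B has taken up 0.06 e of charge at the transition state.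

So how high is the climb? The level is ωB97M-V/def2-TZVP//B3LYP-D3(BJ)/def2-SVP in the gas phase, the energies are given in electronic energy and a barrier is counted from the complex of the two partners, unless something else is named. The climb comes out as a barrier that comes to 10.8 kcal/mol above the complex of the two partners, in electronic energy at ωB97M-V/def2-TZVP//B3LYP-D3(BJ)/def2-SVP in the gas phase.

And what does the bending cost each partner? The electronic distortion energy of partner B at B3LYP-D3(BJ)/def2-SVP in the gas phase, 3.1 kcal/mol, is smaller than that of partner A, 12.4 kcal/mol. Once bent, the two partners meet with an electronic interaction energy of -19.9 kcal/mol between the two distorted partners at the transition state at B3LYP-D3(BJ)/def2-SVP in the gas phase.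

Where does the step end? The path closes with a reaction energy that comes to -52.8 kcal/mol between the minima at the two ends of the path, in electronic energy at ωB97M-V/def2-TZVP//B3LYP-D3(BJ)/def2-SVP in the gas phase.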